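Let us start from the bonds that change, with the whole step on the board: `C=[C:3]([OH:2])[N:1](N)[C:6](N)=O>>N[C:6](=O)[OH:2].C=[C:3]=[N:1]N`. As drawn, the reactant is one chain. N1 carries an amino group, the carbamoyl carbon C6 and the enol carbon C3, and C3 holds the hydroxyl oxygen O2 and a terminal methylene group. On the product side O2 sits on C6, so C6-O2 forms. N1-C6 breaks and C3-O2 breaks, and the chain comes apart into a carbamic acid and a cumulated fragment in which N1-C3 rises to a double bond. The atoms C6, N1, C3 and O2 close a ring of four atoms at the transition state. For the two fragments, at the product end of the path the product molecules lie side by side in one complex.

Reactant end of the path, transition state, product end: in that order, the Wiberg orders (IAO basis, at B3LYP-D3(BJ)/def2-SVP) of the bonds that change: C6-O2 0.00, 0.62, 1.05; N1-C6 1.04, 0.38, 0.00; C3-O2 1.02, 0.48, 0.00; N1-C3 1.03, 1.44, 1.95.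

Around the ring of C6, N1, C3 and O2, the synchronicity at the transition state is 0.95: it is counted only over the bonds that form or break (C6-O2, N1-C6 and C3-O2), not over those that only change their order, and 1 would mean that all of them have gone through the same share of their change in bond order. We look next at the motion over the saddle point, where the hydroxyl oxygen leaves the enol carbon; the transition state has a single imaginary frequency of 680i cm-1; of the stretching of the three forming and breaking bonds in that mode C3-O2 makes up the largest share, 50%.

The IAO charges on the labelled atoms, at B3LYP-D3(BJ)/def2-SVP, in e, each at the reactant end of the path, at the transition state and at the product end: C6 0.48, 0.55, 0.59; N1 -0.14, -0.29, -0.15; C3 0.28, 0.29, 0.12; O2 -0.48, -0.46, -0.49.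

N1 is the nitrogen in the middle of the chain, between the carbamoyl carbon and the enol carbon, with the amino group as its third neighbour. In the calculation N1 is more negative at the transition state than at either end of the path: by 0.15 e than at the reactant end, by 0.14 e than at the product end. On the drawing N1 is bonded to C3 and sits next to the C3-O2 bond; it is an end of N1-C6. Across the ring of C6, N1, C3 and O2, taken together, the labelled atoms bear more charge, whatever its sign, at the transition state than at either end of the path.

What remains is the cost of passing the hydroxyl group from C3 to C6 through this ring, and here the computed path has a barrier in electronic energy above the minimum at the reactant end of the path at ωB97M-V/def2-TZVP//B3LYP-D3(BJ)/def2-SVP in the gas phase that comes to 74.2 kcal/mol.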